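`o1[cH:4][cH:2][cH:5][cH:8]1.CC/[CH:7]=[CH:1]/C=O`

Two bonds have to be made, C4-C7 and C8-C1. Around them the drawn structures change as well: C4-C2 drops to a single bond, C5-C8 drops to a single bond, C7-C1 drops to a single bond, and C2-C5 rises to a double bond. The partners are `o1[cH:4][cH:2][cH:5][cH:8]1` and `CC/[CH:7]=[CH:1]/C=O`, and what they give is `CC[C@H:7]1[C@H:4]2O[C@H:8]([CH:5]=[CH:2]2)[C@@H:1]1C=O`. At the saddle point the reacting atoms form a ring of six atoms, in the endo shape, with the aldehyde's carbonyl group s-cis to the reacting double bond beside it.

What has to be known before any energy is quoted? The level that found the geometries, the medium, the kind of energy and the zero. Here is that convention: barriers are counted from the separated molecules; unless something else is named they are given in electronic energy, in the gas phase, at B3LYP-D3(BJ)/def2-SVP. Every other level named below is a single point on those optimised structures, the saddle point's and the minima's alike.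

How high is the barrier at the geometry's own level? The calculation finds a barrier in electronic energy above the separated molecules at B3LYP-D3(BJ)/def2-SVP in the gas phase that comes to 16.1 kcal/mol. What does a second level make of the same step? Its single points yield a barrier in electronic energy above the separated molecules at M06-2X/6-31G(d)//B3LYP-D3(BJ)/def2-SVP in the gas phase that comes to 17.1 kcal/mol. And a third, with another basis set? There the result is a barrier in electronic energy above the separated molecules at ωB97M-V/def2-TZVP//B3LYP-D3(BJ)/def2-SVP in the gas phase that comes to 20.7 kcal/mol. Three levels remain that share one name in front and differ in what stands behind it. One of them returns a barrier in electronic energy above the separated molecules at ωB97X-D/6-311+G(d,p)//B3LYP-D3(BJ)/def2-SVP in the gas phase that comes to 20.3 kcal/mol. Next comes a barrier in electronic energy above the separated molecules at ωB97X-D/def2-SVP//B3LYP-D3(BJ)/def2-SVP in the gas phase that comes to 18.6 kcal/mol. The remaining one has a barrier in electronic energy above the separated molecules at ωB97X-D/def2-TZVP//B3LYP-D3(BJ)/def2-SVP in the gas phase that comes to 22.3 kcal/mol.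

How far does each of these stand from the number at the geometry's own level? The differences are taken in the same order of levels. To start, in electronic energy in the gas phase, the change from B3LYP-D3(BJ)/def2-SVP to ωB97M-V/def2-TZVP//B3LYP-D3(BJ)/def2-SVP raises the barrier, counted from the separated molecules, by 4.6 kcal/mol. Then, in electronic energy in the gas phase, the change from B3LYP-D3(BJ)/def2-SVP to ωB97X-D/6-311+G(d,p)//B3LYP-D3(BJ)/def2-SVP raises the barrier, counted from the separated molecules, by 4.2 kcal/mol. With the next basis set, in electronic energy in the gas phase, the change from B3LYP-D3(BJ)/def2-SVP to ωB97X-D/def2-SVP//B3LYP-D3(BJ)/def2-SVP raises the barrier, counted from the separated molecules, by 2.5 kcal/mol. Finally, in electronic energy in the gas phase, the change from B3LYP-D3(BJ)/def2-SVP to ωB97X-D/def2-TZVP//B3LYP-D3(BJ)/def2-SVP raises the barrier, counted from the separated molecules, by 6.2 kcal/mol.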